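A chlorine atom, one hydrogen and two methyl groups are what the structures in `O=[C:2]=[CH:4]Cl.CC(C)=[C:1]=[O:6]>>CC(C)=[C:1]1[C@@H:4](Cl)[C:2](=O)[O:6]1` carry beyond the two cumulated ketene units. The step drawn here, read from left to right, is a [2+2] cycloaddition of two ketenes to a 4-alkylidene beta-lactone (the diketene type).

The left-hand molecule, `O=[C:2]=[CH:4]Cl`, is chloroketene. Its C4 is the terminal carbon of the cumulated chain and bears the chlorine atom and the hydrogen. C2 is the central carbon, double-bonded to C4 on one side and to an unlabelled oxygen on the other. The partner, `CC(C)=[C:1]=[O:6]`, is dimethylketene. Here C1 is the central carbon, double-bonded to O6 on one side and to an unlabelled carbon on the other, and that unlabelled carbon bears the two methyl groups. Neither C1 nor C2 carries a substituent of its own, and O6 is bonded to C1 alone. Each molecule is neutral as drawn, and neither holds a ring.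

Four bonds change between these labelled atoms. C4-C1 forms, joining the chlorine-bearing carbon of one ketene to the central carbon of the other. C2-O6 forms, joining the central carbon of chloroketene to the oxygen of dimethylketene. C4-C2 drops to a single bond. C1-O6 drops to a single bond. The double bond from C2 to its unlabelled oxygen stays as drawn, and so does the double bond from C1 to the carbon with the methyl groups.

The product, `CC(C)=[C:1]1[C@@H:4](Cl)[C:2](=O)[O:6]1`, holds a new four-membered ring of C1, C4, C2 and O6. In it C4 bears the chlorine and the hydrogen and is a stereocentre, drawn in one configuration; C2 bears the carbonyl oxygen; C1 bears the exocyclic double bond.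

Both barriers count from the separated molecules, at B3LYP-D3(BJ)/def2-SVP, with geometries and harmonic frequencies of that level, as ideal gases at 298.15 K and 1 atm each; in this class two molecules meet at the saddle point. The Gibbs free energy of activation is the electronic barrier plus the changes in zero-point energy and thermal enthalpy, plus the entropy term, which is minus the temperature times the change in entropy. 16.5 kcal/mol in electronic energy, 29.6 kcal/mol in free energy: a correction of +13.1 kcal/mol. The entropy term alone comes to +12.7 kcal/mol: at the saddle point two molecules move as one unit, and free motion has turned into vibration. Over 272 counted reactions of the class: a median of +14.0 kcal/mol, +13.1 kcal/mol to +14.9 kcal/mol for four in five; here it lies at the lower end of that range. Among these reactions a correction of +14.0 kcal/mol brought the electronic barrier to the one in free energy, within a margin of 0.9 kcal/mol, in at least four cases in five. 16.5 kcal/mol plus 14.0 kcal/mol makes 30.5 kcal/mol; computed: 29.6 kcal/mol; the gap, 0.9 kcal/mol, lies inside the margin.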